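`CC(=O)c1ccc([C:5](=[O:1])[N:9](C)[SiH3:2])cc1>>CC(=O)c1ccc(/[C:5]([O:1][SiH3:2])=[N:9]\C)cc1`

`C[N:9]([SiH3:2])[CH:5]=[O:1]>>C/[N:9]=[CH:5]/[O:1][SiH3:2]`

Read from left to right, both reactions drawn here are of one class: each is a 1,3-shift of a silyl group from nitrogen to oxygen.

The two structures differ at one position: C5 bears a 4-acetylphenyl group in the 4-acetylphenyl member and a hydrogen atom in the hydrogen member. In the 4-acetylphenyl member that group is a benzene ring joined directly to C5 through one ring carbon, with an acetyl group at the para position of the ring. The carbonyl of this acetyl group takes no part in the bond changes as drawn. Each reactant is an amide: C5 is double-bonded to O1 and single-bonded to N9, and N9 carries a methyl group and the silyl group, attached through Si2. In both members Si2-O1 forms and Si2-N9 breaks, while C5-O1 drops to a single bond and N9-C5 rises to a double bond. The varied group therefore stands on the atom that carries these last two bonds. C5 itself gains no bond to silicon; it stands next to O1 and N9, the atoms that gain and lose one. Each product has silicon on O1 and the methyl group on N9, with the varied group remaining on C5.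

Both media use one set of geometries, optimised in the gas phase; gaps of 1.0 kcal/mol or less are left uncalled; for either member a barrier is the height above the reactant at its lowest located minimum; the barriers are given in electronic energy, all of them at B3LYP-D3(BJ)/def2-SVP. In the gas phase the barrier is 12.0 kcal/mol for the 4-acetylphenyl member and 16.5 kcal/mol for the hydrogen member, a gap of 4.5 kcal/mol with the 4-acetylphenyl member as the lower. In a conductor-like polarizable continuum model of acetonitrile one finds a barrier of 12.5 kcal/mol for the 4-acetylphenyl member and of 16.8 kcal/mol for the hydrogen member; between the two lies a gap of 4.3 kcal/mol, the 4-acetylphenyl member being the lower. From the gas phase to the conductor-like model of acetonitrile the 4-acetylphenyl member's barrier moves by +0.5 kcal/mol and the hydrogen member's by +0.3 kcal/mol; taken as the hydrogen member's barrier less the 4-acetylphenyl member's, the gap is +4.5 kcal/mol in the gas phase and +4.3 kcal/mol in the conductor-like model of acetonitrile, a move of 0.2 kcal/mol. Over 244 counted pairs, made of 171 reactions of this class, the same change of medium moves a barrier by 0.8 kcal/mol in the median and a pair's gap by 0.2 kcal/mol, sizes without sign; eight of ten gaps move by 0.5 kcal/mol or less; of the 162 pairs whose gap is called in the gas phase, the order in the conductor-like model of acetonitrile is the same in 152, the reverse in none and too close to call in 10; this pair is among those counted. As for a further pair of this class, take the gap in the gas phase as the estimate of the gap in the conductor-like model of acetonitrile, usually to within 0.5 kcal/mol; against a gap's 0.2 kcal/mol, a barrier's own median move is 0.8 kcal/mol: twice as much or more; these numbers leave aside how near the continuum model comes to the truth. With 0.2 kcal/mol, the move of this pair's gap lies within the allowance of 0.5 kcal/mol; the order of the two holds, with the 4-acetylphenyl member the lower in the gas phase as in the conductor-like model of acetonitrile.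

How often such an estimate holds was counted on some computed cases of the class; for further cases it may hold less often.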